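Look at what is drawn. Here is the reactant of the methyl member, `CC1(C)C[C@H:3]2[C:6](=O)[O:9][C@@H:8]1[CH:4]=[CH:2]2`. Follow the bridge: C3 carries the carbonyl carbon C6, C6 is bonded to the ring oxygen O9, and O9 is bonded to C8. C2 and C4 are the two ends of the ring's double bond, with C2 on C3 and C4 on C8. Which groups sit beside these atoms? Next to C8 stands a ring carbon with two methyl groups, and a methylene links that carbon to C3.

What has to happen? C3-C6 breaks and C8-O9 breaks in the same step, and you get carbon dioxide and a ring with two double bonds: `CC1(C)C[C@H:3]2[C:6](=O)[O:9][C@@H:8]1[CH:4]=[CH:2]2>>O=[C:6]=[O:9].CC1(C)C[CH:3]=[CH:2][CH:4]=[CH:8]1`.

Now the one change. In the methylthio member, one of those two methyl groups is replaced by a methylthio group, `CS[C@]1(C)C[C@@H:3]2[CH:2]=[CH:4][C@H:8]1[O:9][C:6]2=O`. Where does it stand relative to the reacting atoms? On the carbon next to C8. That carbon loses no bond, and the sulfur stands two bonds away from C8.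

What would you forecast from the structures alone? The forecaster expected C8 to take on partial cationic character as C8-O9 stretched. It reasoned that the neighbouring carbon-sulfur bond would give electrons to that centre better than a carbon-carbon bond would. It also thought that sulfur would pull electrons inductively the other way. The forecaster judged that the step would build up little charge, and it expected neither effect to be large. The forecaster concluded that the methylthio member would have the lower barrier by a small margin.

What follows is electronic energy at ωB97M-V/def2-TZVP on geometries from B3LYP-D3(BJ)/def2-SVP in the gas phase wherever nothing else is named, with each barrier counted from the reactant at its lowest located minimum. The blind forecast that the methylthio member would have the lower barrier holds: the barrier in electronic energy above the reactant at its lowest located minimum at ωB97M-V/def2-TZVP//B3LYP-D3(BJ)/def2-SVP in the gas phase for the methyl member, 39.1 kcal/mol, is higher than that for the methylthio member, 36.2 kcal/mol. As to the margin, the blind forecast of 1.5 kcal/mol for the gap by which the methylthio member would lie below the other, both barriers taken in electronic energy above the reactant at its lowest located minimum at ωB97M-V/def2-TZVP//B3LYP-D3(BJ)/def2-SVP in the gas phase, came out 1.4 kcal/mol too small, which counts as a hit. From one member to the other, the barrier in electronic energy above the reactant at its lowest located minimum at ωB97M-V/def2-TZVP//B3LYP-D3(BJ)/def2-SVP in the gas phase of the methylthio member lies 2.9 kcal/mol below that of the methyl member.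

Next, you take the two transition states one bond at a time. The bond orders are of Wiberg's kind, in the IAO basis, at B3LYP-D3(BJ)/def2-SVP. The changed group stands beside C8. The bond to ask about now is C8-O9. The two members are about the same in the C8-O9 distance and the mean share of their change in bond order that the two breaking bonds have made, all at the transition state. What about C3-C6, the other breaking bond? C3-C6 at the transition state of the methyl member, 1.78 Å, is longer than that bond at the transition state of the methylthio member, 1.73 Å. In each member, which of the two bonds has travelled further? At the transition state of the methyl member, C3-C6 is less advanced than C8-O9, and at the transition state of the methylthio member, C3-C6 is less advanced than C8-O9. How evenly do the two bonds change? The synchronicity at the transition state of the methyl member, 0.68, is larger than that at the transition state of the methylthio member, 0.60. Where on the path does the saddle point lie? The transition state is central in both members.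

And where does the step end? The reaction energy in electronic energy between the separate, relaxed molecules of the two sides at ωB97M-V/def2-TZVP//B3LYP-D3(BJ)/def2-SVP in the gas phase for the methyl member, -1.6 kcal/mol, is higher than that for the methylthio member, -4.1 kcal/mol. Last, go back to the barriers at the level of the geometries, where the barrier in electronic energy above the reactant at its lowest located minimum at B3LYP-D3(BJ)/def2-SVP in the gas phase for the methyl member, 32.1 kcal/mol, is higher than that for the methylthio member, 28.4 kcal/mol.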